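`C[C:5](=O)[O:7]/[CH:6]=[CH:8]\[CH:4]=[N:3]\c1ccccc1Cl`

On the left an acetyl group sits on O7, and O7 sits on the alkene carbon C6; at the far end of the chain N3 carries a phenyl ring with a chlorine on the carbon next to the point of attachment: `C[C:5](=O)[O:7]/[CH:6]=[CH:8]\[CH:4]=[N:3]\c1ccccc1Cl>>C[C:5](=O)[N:3](c1ccccc1Cl)/[CH:4]=[CH:8]\[CH:6]=[O:7]`. The step drawn here, read from left to right, is a 1,5-shift of an acyl group from oxygen to nitrogen.

The left-hand molecule is an enol ester and an imine in one: O7 links the acetyl carbon C5 to a chain of three carbons, C6, C8 and C4, and that chain ends at N3. The right-hand molecule holds the same atoms in a new arrangement, with an amide at one end of the chain and an aldehyde at the other. Neither side carries a formal charge. C5, the carbon that changes partners, carries a methyl group and a carbonyl oxygen beside its bond to O7. The new bond on the right is N3-C5, and N3 is now the amide nitrogen, with single bonds to C5, C4 and the ring. The bond that is gone is O7-C5, and O7 ends as the aldehyde oxygen on C6. Along the chain, N3-C4 drops to a single bond, C4-C8 rises to a double bond, C8-C6 drops to a single bond, and C6-O7 rises to a double bond. As drawn, O7 and C4 stand cis across C8-C6 on the left, and N3 and C6 stand cis across C4-C8 on the right.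

Each reaction energy is the difference between the reactant and the product, each at its lowest located minimum: what the product side has, less what the reactant side has; geometries, harmonic frequencies and energies are all computed at B3LYP-D3(BJ)/def2-SVP in the gas phase; in this class one molecule becomes another. This step has an electronic reaction energy of -7.6 kcal/mol; with zero-point energy it stands at -7.1 kcal/mol: a correction of +0.5 kcal/mol. Zero-point energy is what vibrations hold even at absolute zero; as many molecules leave as entered, and what changes is how stiff the vibrations are. For the 14,077 computed steps of whatever class in which one molecule becomes another, the largest with 26 non-hydrogen atoms, the correction has a median of 0.0 kcal/mol, and four in five lie between -0.9 kcal/mol and +1.8 kcal/mol; so a step of no known class is estimated by its electronic reaction energy unchanged, with 1.8 kcal/mol as the margin. In this class by itself 156 steps are counted: a median correction of +0.8 kcal/mol, with four in five from +0.3 kcal/mol to +1.3 kcal/mol; the step told here stands inside that range. The finer rule puts the reaction energy with zero-point energy of a further step of the class at its electronic reaction energy plus 0.8 kcal/mol, margin 0.5 kcal/mol (how far that range reaches from its median); both margins are on the correction between the two kinds of energy, neither on the level's own error. Here the rule by the count of molecules leaves -7.6 kcal/mol as it stands, and the calculation gives -7.1 kcal/mol: a gap of 0.5 kcal/mol, inside that rule's margin of 1.8 kcal/mol. Worked with the class's median, -7.6 kcal/mol plus 0.8 kcal/mol comes to -6.8 kcal/mol, 0.3 kcal/mol from the computed -7.1 kcal/mol, inside the class's margin of 0.5 kcal/mol; on this step the class's rule is the closer of the two.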